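Study note on one step, kept so I can retrace the reasoning later. The forecaster had the structures, the list of bonds that change, the level, the medium and the questions, and it had no number from the calculation. Here is the drawing it worked from: `COC(=O)[C:8]1=[C:9](c2ccc(C#N)cc2)[O:5][C:4](=[O:3])[C:7]1=[O:10]>>COC(=O)[C:8]([C:9](c1ccc(C#N)cc1)=[O:5])=[C:7]=[O:10].[C-:4]#[O+:3]`.

As drawn, from left to right, this step is a loss of carbon monoxide from a furan-2,3-dione to an alpha-oxoketene.

Reading the drawing first. The reactant is a five-membered ring with one oxygen in it, an ester group on one ring carbon and an aryl ring with a cyano group on the next. Going round the ring from C4, the atoms are O5, C9, C8 and C7, and C7 closes back onto C4. C4 and C7 are bonded to each other and each carries a carbonyl oxygen, O3 on C4 and O10 on C7. C8 and C9 share the ring double bond, with the ester group on C8 and the aryl ring on C9. Two bonds break, O5-C4 and C4-C7, so C4 leaves the ring with O3 as carbon monoxide, `[C-]#[O+]`. What stays behind is an open chain, `COC(=O)[C:8](=[C:7]=[O:10])[C:9](=[O:5])c1ccc(C#N)cc1`: C7 with O10 is now the central carbon of a ketene on C8, and O5 is a ketone oxygen on C9. In the drawing C8-C9 drops to a single bond, while C7-C8 and O5-C9 each rise to a double bond.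

The forecaster reasoned from this drawing toward a barrier, two lengths and the look of the transition state. It reasoned that C4-C7 would be weak because of repulsion between the two carbonyl dipoles and poor overlap. The forecaster thought that O5-C4 would get help from the lone pair of O5 pushing into the forming carbonyl on C9. It expected O5-C4 to be the more stretched of the two bonds at the transition state. The forecaster argued that the departure of oxygen should be the more charge-separated motion, and that the ester and aryl groups should carry the enolate-like character of the ring remnant, but it was mistaken about the aryl group, which sits on C9, the middle carbon of the enolate, and cannot take up the charge by conjugation. The forecaster judged the barrier from the heating that this loss of carbon monoxide should need. The forecaster pictured a central transition state, since both bonds should be stretched with neither gone and the ketene should be only partly formed.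

Now the geometry, one breaking bond at a time. The calculation begins O5-C4 with an O5-C4 distance of 1.39 Å at the reactant end of the path. The optimised structure then has an O5-C4 distance of 2.08 Å at the transition state. The forecast of 2.05 Å for O5-C4 was 0.03 Å too short, which counts as a hit. For the carbon-carbon bond the path opens with a C4-C7 distance of 1.55 Å at the reactant end of the path. The same optimised structure has a C4-C7 distance of 2.07 Å at the transition state. The forecast of 1.82 Å for C4-C7 was 0.25 Å too short.

How far have the two bonds come? Charges are IAO charges and bond orders are Wiberg bond orders in the IAO basis, at B3LYP-D3(BJ)/def2-SVP. The calculation has an O5-C4 bond order of 0.23 at the transition state next to a C4-C7 bond order of 0.37. O5-C4 has made 77% of its change in bond order, and C4-C7 has made 58% of its change in bond order. On average the two breaking bonds stand at 67% of their change in bond order. The blind forecast that the transition state would be central does not hold: this is a late transition state. O5-C4 is further along than C4-C7 at the transition state. Between them the two bonds come to a synchronicity of 0.86 at the transition state. The path has a single stage.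

What about the bonds that only change their order? On the side of C9 the structure has an O5-C9 bond order of 1.61 at the transition state and a C8-C9 bond order of 1.14. For the departing pair C4 and O3 it has a C4-O3 bond order of 2.41. Toward the ketene it has a C7-C8 bond order of 1.37 and a C7-O10 bond order of 1.99.

Then the charges, each atom beside its own value at the start of the path. The carbon that leaves the ring shows C4 with a charge of 0.47 e at the reactant end of the path and C4 with a charge of 0.28 e at the transition state. The ring oxygen shows O5 with a charge of -0.31 e at the reactant end of the path and O5 with a charge of -0.39 e at the transition state. The ketene carbon shows C7 with a charge of 0.30 e at the reactant end of the path and C7 with a charge of 0.44 e at the transition state.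

Last come the energies: unless something else is named, an energy here is an electronic energy at M06-2X/def2-TZVP on geometries from B3LYP-D3(BJ)/def2-SVP in the gas phase, and a barrier is counted from the reactant at its lowest located minimum. The step as drawn comes with a reaction energy of 11.0 kcal/mol in electronic energy between the separate, relaxed molecules of the two sides at M06-2X/def2-TZVP//B3LYP-D3(BJ)/def2-SVP in the gas phase. The climb comes out as a barrier of 27.8 kcal/mol in electronic energy above the reactant at its lowest located minimum at M06-2X/def2-TZVP//B3LYP-D3(BJ)/def2-SVP in the gas phase. The blind forecast of 33.0 kcal/mol for the barrier in electronic energy above the reactant at its lowest located minimum at M06-2X/def2-TZVP//B3LYP-D3(BJ)/def2-SVP in the gas phase was 5.2 kcal/mol too high.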